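`CC(=O)O[C@@H:3]1[C:9](=O)[CH:6]=[C:1]1c1ccccc1`

Start with what sits on the ring. C3 carries an acetoxy group and one hydrogen, and its neighbour C9 is a ketone carbon with its oxygen doubly bound. On the other side of C3 stands C1, which carries a phenyl group, and C1 is doubly bound to C6, which carries one hydrogen and closes the loop back to C9. What kind of ring is that? The reactant is a cyclobutenone: a four-membered carbocycle holding one ketone and one carbon-carbon double bond. Here is the whole reaction as drawn: `CC(=O)O[C@@H:3]1[C:9](=O)[CH:6]=[C:1]1c1ccccc1>>CC(=O)O/[CH:3]=[C:1](/c1ccccc1)[CH:6]=[C:9]=O`.

Now set the two sides against each other. What has gone? On the left you count four carbons in a ring, and on the right you find an open chain, so one ring bond must break. That bond is C9-C3, the link between the ketone carbon and the carbon with the acetoxy group. And the other three ring bonds? C9-C6 rises to a double bond, and with its oxygen still in place C9 is now the ketene carbon. C1-C3 rises to a double bond, so the acetoxy group ends up on a vinyl carbon. C6-C1 drops to a single bond, and the product is a vinylketene with the phenyl group on C1, in the middle of the chain.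

Count the double bonds among these four carbons and the ketone oxygen: two on the left, three on the right. The ring bond that breaks has its counterpart in that third double bond. C3 is a stereocentre on the left and a doubly bound carbon on the right, while the ester part of the acetoxy group stands unchanged on both sides. How high is the pass between these two structures?

Each number in a solvent rests on single points at the gas-phase geometries, in electronic energy at B3LYP-D3(BJ)/def2-SVP, and is set against the gas phase; the barrier is counted from the minimum at the reactant end of the path; up to 0.5 kcal/mol counts as about the same. For this ring opening the calculation gives a barrier of 33.8 kcal/mol in the gas phase. With the conductor-like model, acetonitrile raises the barrier by 0.4 kcal/mol; toluene raises it by 0.3 kcal/mol: both count as about the same as in the gas phase. With SMD, acetonitrile raises the barrier by 0.8 kcal/mol; toluene raises it by 0.8 kcal/mol. The conductor-like model and SMD lie within 0.5 kcal/mol of each other in the barrier, for each solvent. Charges are IAO charges. The labelled atoms are the four ring carbons of the reactant as drawn, C1, C3, C6 and C9, and the bonds changing at them are C9-C3, which breaks, C9-C6 and C1-C3, which rise to double bonds, and C6-C1, which drops to a single bond. At the transition state the labelled atoms bear 0.15 e more charge, signs aside, than at the reactant end of the path. Take 100 steps computed alike whose labelled atoms bear over 0.10 e more charge, signs aside, at the transition state: acetonitrile in the conductor-like model lowers the barrier in 64 of them, leaves it about the same in 20 and raises it in 16; this step is among the 20 with about the same barrier; in SMD acetonitrile raises this step's barrier.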